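Study notes, reading the drawing before anything else. On the alkene side, `CC(=O)[C:1]1=[CH:9]C(=O)C=CC1=O`, the reacting carbons are the ring atoms C1 and C9, joined by a double bond inside a ring that holds two ring carbonyl groups. C1 carries an acetyl group and has one of those ring carbonyls right next to it; C9 carries one hydrogen and has the other ring carbonyl right next to it. On the other side, `[CH:4]#[N+:6][NH-:3]`, there is a chain of three heavy atoms: C4 at one end with its hydrogen, N6 in the middle with a formal plus charge, N3 at the other end with its hydrogen and a formal minus charge. The step as drawn: `[CH:4]#[N+:6][NH-:3].CC(=O)[C:1]1=[CH:9]C(=O)C=CC1=O>>CC(=O)[C@@:1]12C(=O)C=CC(=O)[C@@H:9]1[NH:3][N:6]=[CH:4]2`. The step drawn here, read from left to right, is a 1,3-dipolar cycloaddition of a nitrile imine to an alkene.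

Two bonds are new on the product side: C4-C1 and N3-C9. They tie the two ends of the chain to the two alkene carbons, and a five-membered ring of C1, C4, N6, N3 and C9 closes, sharing C1-C9 with the ring of the alkene side. C1-C9 drops to a single bond. C4-N6 is a triple bond on the left and a double bond on the right. No bond breaks outright. The product, `CC(=O)[C@@:1]12C(=O)C=CC(=O)[C@@H:9]1[NH:3][N:6]=[CH:4]2`, is one neutral molecule with both formal charges gone. C1 ends up with four bonds to carbon and no hydrogen, and C1 and C9 are both drawn as stereocentres.

In this class two molecules become one; the two reaction energies told here are taken between the separate, relaxed molecules of the two sides, as the product side's energy less the reactant side's; energies, geometries and harmonic frequencies alike come from B3LYP-D3(BJ)/def2-SVP, gas phase. A correction of +5.3 kcal/mol leads from this step's reaction energy of -59.3 kcal/mol in electronic energy to -54.0 kcal/mol with zero-point energy. Zero-point energy is what vibrations hold even at absolute zero; one molecule made from two has more vibrations than the two had together. Over all 22,029 computed steps in which two molecules become one, whatever their class, none larger than 28 non-hydrogen atoms, +4.5 kcal/mol is the median correction, and from +3.4 kcal/mol to +5.6 kcal/mol lie four in five; for a step whose class is not counted, that gives: electronic reaction energy plus 4.5 kcal/mol, margin 1.1 kcal/mol. That margin comes from the classes counted, most of them cycloadditions, and holds less often outside them. Within the class, over 324 counted steps, the correction has its median at +5.7 kcal/mol; +4.5 kcal/mol to +6.3 kcal/mol holds four of five; the step told here stands inside that range. On a further step of the class the estimate of the reaction energy with zero-point energy is its electronic reaction energy plus 5.7 kcal/mol, give or take 1.2 kcal/mol, as far as that range reaches from the median; neither margin says how accurate a reaction energy is at this level: each measures the spread of the correction. Worked on this step, the rule by the count of molecules gives -54.8 kcal/mol; computed: -54.0 kcal/mol; 0.8 kcal/mol apart, inside the count's margin of 1.1 kcal/mol. By the class's rule the estimate is -59.3 kcal/mol plus 5.7 kcal/mol, or -53.6 kcal/mol: a gap of 0.4 kcal/mol to the computed -54.0 kcal/mol, inside that rule's margin of 1.2 kcal/mol; on this step the class's rule is the closer of the two.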